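`CC(C)[C:1]#[N+:2][O-:5].COC[C:3]#[CH:8]>>COC[c:3]1[c:1](C(C)C)[n:2][o:5][cH:8]1`

`C1CC1[C:1]#[N+:2][O-:5].COC[C:3]#[CH:8]>>COC[c:3]1[c:1](C2CC2)[n:2][o:5][cH:8]1`

Read from left to right, both reactions drawn here are of one class: each is a 1,3-dipolar cycloaddition of a nitrile oxide to an alkyne.

One group is swapped between the two drawings: the isopropyl member carries an isopropyl group on C1 of the nitrile oxide, and the cyclopropyl member carries a cyclopropyl group on that same carbon. Everything else in the two drawings is identical. In each nitrile oxide, C1 is triple-bonded to N2, which bears a positive formal charge, and N2 is joined to O5, which bears a negative one. The partner in both reactions is a terminal alkyne, methyl propargyl ether: C3 and C8 share the triple bond, C8 carries a hydrogen, and C3 carries a methoxymethyl group. Two bonds form, C1-C3 and O5-C8, and no bond breaks outright as drawn. C1-N2 and C3-C8 are triple bonds in the starting materials and ring bonds in the product. The changed group sits directly on C1, an atom that gains a bond. Each product is an isoxazole, a ring of five atoms running C1, N2, O5, C8, C3.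

A barrier means, for both members, the height above the separated molecules; no lower barrier is named where the two lie within 1.0 kcal/mol; each structure is the one optimised at B3LYP-D3(BJ)/def2-SVP, whatever the level of its energy; the numbers compared are electronic energies in the gas phase.

The isopropyl member comes to a barrier of 7.9 kcal/mol at B3LYP-D3(BJ)/def2-SVP, the cyclopropyl member to one of 9.5 kcal/mol, a gap of 1.6 kcal/mol with the isopropyl member as the lower.

At ωB97M-V/def2-TZVP, the isopropyl member has a barrier of 13.0 kcal/mol and the cyclopropyl member one of 13.7 kcal/mol; the gap, 0.7 kcal/mol, is too close to call.

With the change of level the isopropyl member's barrier moves by +5.1 kcal/mol and the cyclopropyl member's by +4.2 kcal/mol; the cyclopropyl member's barrier less the isopropyl member's makes a gap of +1.6 kcal/mol before the change and of +0.7 kcal/mol after, a move of 0.9 kcal/mol.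

Over 244 counted pairs, made of 171 reactions of this class, the sizes of the moves have these medians: 4.2 kcal/mol for a barrier, 0.3 kcal/mol for a gap; for eight of ten gaps the move is 0.8 kcal/mol or less; taken over the 130 pairs whose gap is called at B3LYP-D3(BJ)/def2-SVP: the same order at ωB97M-V/def2-TZVP in 113, the other order in none, too close to call in 17; this pair is among those counted.

Where a further pair of the class comes in, the gap at ωB97M-V/def2-TZVP is estimated as the gap at B3LYP-D3(BJ)/def2-SVP, plus or minus 0.8 kcal/mol in eight cases of ten; a barrier by itself moves by 4.2 kcal/mol in the median, at least twice as far as a gap (0.3 kcal/mol); none of these numbers says how accurate either level is.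

Worked on this pair: a move of 0.9 kcal/mol, beyond the allowance of 0.8 kcal/mol; the isopropyl member has the lower barrier at B3LYP-D3(BJ)/def2-SVP; at ωB97M-V/def2-TZVP the two are too close to call.

How often such an estimate holds was counted on some computed cases of the class; for further cases it may hold less often.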